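`CC(=O)N(C)c1cccc(-[c:4]2[n:2][s:5][c:8](=O)[o:7]2)c1`

The bonds you have to watch are C4-O7 and S5-C8, and both of them break in the reaction as drawn: `CC(=O)N(C)c1cccc(-[c:4]2[n:2][s:5][c:8](=O)[o:7]2)c1>>CC(=O)N(C)c1cccc([C:4]#[N+:2][S-:5])c1.O=[C:8]=[O:7]`. The step drawn here, read from left to right, is a loss of carbon dioxide from a 1,3,4-oxathiazol-2-one to a nitrile sulfide. What do you have on the left? One molecule, and at its centre is a five-membered ring with three different heteroatoms in it: nitrogen, sulfur and oxygen. Walk round that ring once with me: C4, N2, S5, C8, O7, and back to C4. Every atom in it is formally neutral. What sits on the reacting atoms? C4 carries a benzene ring, and at the meta position of that benzene ring stands a nitrogen bearing a methyl group and an acetyl group. C8 carries a carbonyl oxygen outside the ring, an atom with no label. What do you have on the right? Two molecules. One is the nitrile sulfide, a chain of C4, N2 and S5 in which N2 bears a formal positive charge and S5 a formal negative charge. The other is carbon dioxide, made of C8, O7 and that unlabelled oxygen. Which bonds are new? You will find no pair of labelled atoms joined on the right that stood apart on the left. What you get is a change in bonds already there. C8-O7, a single bond in the ring, rises to a double bond. C4-N2, a ring bond on the left, rises to a triple bond on the right.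
The two reaction energies told here are taken between the separate, relaxed molecules of the two sides, as the product side's energy less the reactant side's; everything here is at B3LYP-D3(BJ)/def2-SVP in the gas phase, the geometries and harmonic frequencies too; the class is one in which one molecule becomes two; 298.15 K, every species an ideal gas at 1 atm. This step has an electronic reaction energy of 14.8 kcal/mol; in free energy it stands at 0.1 kcal/mol: a correction of -14.7 kcal/mol. One molecule ends as two, so vibration has turned into free motion: the entropy term alone comes to -13.2 kcal/mol; zero-point energy and thermal enthalpy make up the other -1.5 kcal/mol of the correction. Whatever the class, over 8,144 computed steps in which one molecule becomes two, the largest with 24 non-hydrogen atoms, the corrections centre on a median of -15.1 kcal/mol, with four in five between -17.1 kcal/mol and -13.3 kcal/mol; so a step of no known class is estimated by its electronic reaction energy less 15.1 kcal/mol, with 2.0 kcal/mol as the margin. That margin comes from the steps counted, most of which lose a small molecule, and does not hold for every class: many steps that split a molecule take off about 18 kcal/mol. -14.0 kcal/mol is the median correction of 261 counted steps of this one class; four in five of them lie from -14.4 kcal/mol to -13.8 kcal/mol; the step told here stands under that range. With the class known, take 14.0 kcal/mol off a further step's electronic reaction energy to get the one in free energy, with a margin of 0.4 kcal/mol, as far as that range reaches from the median; a margin here is on the correction alone, not on the reaction energy's own accuracy. For this step the coarser estimate is -0.3 kcal/mol, the computed value 0.1 kcal/mol: 0.4 kcal/mol away, inside the coarser rule's margin of 2.0 kcal/mol. By the class's rule the estimate is 14.8 kcal/mol less 14.0 kcal/mol, or 0.8 kcal/mol: a gap of 0.7 kcal/mol to the computed 0.1 kcal/mol, outside that rule's margin of 0.4 kcal/mol; of the two the rule by the count of molecules lands nearer.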